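At the reactant end of the path the two molecules are still separate and every bond stands as drawn. One is `FC(F)(F)[C:7]#[N+:4][O-:5]`, a chain in which the oxygen O5 carries a formal negative charge, the nitrogen N4 a formal positive charge, and the carbon C7 is triply bonded to N4 and bears the trifluoromethyl group. The other is `O=C1C=CC(=O)[CH:9]=[C:2]1Br`, a six-membered ring with two carbonyl groups and two carbon-carbon double bonds. One of these double bonds joins C2, which carries the bromine, to C9, which carries a hydrogen; the other double bond has hydrogens only and takes no part in the change.

The product `O=C1C=CC(=O)[C@H:9]2[O:5][N:4]=[C:7](C(F)(F)F)[C@@:2]12Br` tells which bonds must change. C7-C2 forms and O5-C9 forms. C7-N4 drops to a double bond, and C2-C9 drops to a single bond. In the product O5, N4, C7, C2 and C9 make up a new five-membered ring, fused to the six-membered one along C2-C9, and the bromine now sits on a carbon with four single bonds. In the calculation the reacting atoms form a ring of five atoms at the transition state as well.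

Several things are open at this point. How high is the climb? Where on the path does the transition state lie? Do the bond changes come in a single sweep, or is there a pause between them? And how long are the two new bonds at different places along the way?

Two conventions are needed for what comes next. For the energies, barriers are counted from the complex of the two partners; unless something else is named they are given in electronic energy, in the gas phase, at B3LYP-D3(BJ)/def2-SVP. For the bonds, the bond orders are of Wiberg's kind, in the IAO basis.

The place to look on the way up is the pair of gaps between the two molecules, from C7 to the bromine-bearing carbon and from O5 to its hydrogen-bearing neighbour. The computed path has a point there: 26% into the stretch of the path in which the bonds change, the electronic energy at B3LYP-D3(BJ)/def2-SVP in the gas phase stands at 15.1 kcal/mol above the complex of the two partners; C7-C2 is 2.27 Å long (bond order 0.21), O5-C9 is 2.34 Å long (0.16).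

The next question is that of the summit. According to the calculation, the transition state comes at 36% of the stretch of the path in which the bonds change. On the character of this saddle point, judged by how far the bond changes have come, the transition state is early.

Beyond the summit the same two contacts are again the thing to watch, now on the product side, along with the energy relative to the starting complex. A point on this side is available: 73% into the stretch of the path in which the bonds change, the electronic energy at B3LYP-D3(BJ)/def2-SVP in the gas phase stands at 2.5 kcal/mol below the complex of the two partners; C7-C2 is 1.70 Å long (bond order 0.83), O5-C9 is 1.92 Å long (0.62).

For each new bond the calculation also marks a midpoint of its change. For the carbon-carbon bond, C7-C2 reaches half of its change at 47% of the stretch of the path in which the bonds change. For the carbon-oxygen bond, O5-C9 reaches half of its change at 56% of that stretch. As to the shape of the whole event, along the path the bonds change in one stage.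

There remains the height of the climb. The path's own level yields a barrier of 16.2 kcal/mol in electronic energy above the complex of the two partners at B3LYP-D3(BJ)/def2-SVP in the gas phase. A single-point treatment on the same geometries returns a barrier of 18.9 kcal/mol in electronic energy above the complex of the two partners at ωB97M-V/def2-TZVP//B3LYP-D3(BJ)/def2-SVP in the gas phase.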